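Begin with what the drawing itself shows. In `CC(C)(C)[N+:7](=[CH2:8])[O-:1]` the nitrogen N7 carries a tert-butyl group, a formal positive charge, a double bond to the unsubstituted methylene carbon C8 and a single bond to O1, which bears the formal negative charge. In `Cl[C:6]#[CH:5]` the triple bond joins C6, which holds the chlorine, to C5, which holds one hydrogen. The product `CC(C)(C)[N:7]1[CH2:8][CH:5]=[C:6](Cl)[O:1]1` is a five-membered ring as drawn. To reach it, C8-C5 forms and O1-C6 forms; C8-N7 drops to a single bond, and the triple bond C5-C6 is drawn as a double bond in the ring. The oxygen ends up on the carbon that holds the chlorine, the methylene on the carbon that holds the hydrogen. At the saddle point the reacting atoms form a ring of five atoms.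

A drawing carries no energy. How high is the saddle point above the two molecules, and how does that height depend on the level that is asked? Before any answer the convention has to be fixed: the level is B3LYP-D3(BJ)/def2-SVP in the gas phase and the energies are given in electronic energy, unless something else is named; a barrier is counted from the separated molecules. All the structures were optimised there, and every other level is a single point on those structures.

What does the geometry's own level say of the climb? It yields a 7.6 kcal/mol barrier in electronic energy above the separated molecules at B3LYP-D3(BJ)/def2-SVP in the gas phase. With the other basis set beside the same functional name, the result is a 6.5 kcal/mol barrier in electronic energy above the separated molecules at B3LYP-D3(BJ)/6-31G(d)//B3LYP-D3(BJ)/def2-SVP in the gas phase. Turning to the next name, the calculation gives an 8.8 kcal/mol barrier in electronic energy above the separated molecules at M06-2X/6-31G(d)//B3LYP-D3(BJ)/def2-SVP in the gas phase. Its companion level returns an 11.0 kcal/mol barrier in electronic energy above the separated molecules at M06-2X/6-311+G(d,p)//B3LYP-D3(BJ)/def2-SVP in the gas phase.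

What lies on the product side? The geometry's own level finds a reaction energy of -54.0 kcal/mol in electronic energy between the separate, relaxed molecules of the two sides at B3LYP-D3(BJ)/def2-SVP in the gas phase. Next comes a reaction energy of -57.4 kcal/mol in electronic energy between the separate, relaxed molecules of the two sides at B3LYP-D3(BJ)/6-31G(d)//B3LYP-D3(BJ)/def2-SVP in the gas phase. Then there is a reaction energy of -61.0 kcal/mol in electronic energy between the separate, relaxed molecules of the two sides at M06-2X/6-31G(d)//B3LYP-D3(BJ)/def2-SVP in the gas phase. The fourth value is a reaction energy of -54.9 kcal/mol in electronic energy between the separate, relaxed molecules of the two sides at M06-2X/6-311+G(d,p)//B3LYP-D3(BJ)/def2-SVP in the gas phase.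

What remains to be known is the distance of each barrier from that of the geometry's own level, in the same order. In electronic energy in the gas phase, the change from B3LYP-D3(BJ)/def2-SVP to B3LYP-D3(BJ)/6-31G(d)//B3LYP-D3(BJ)/def2-SVP lowers the barrier, counted from the separated molecules, by 1.2 kcal/mol. In electronic energy in the gas phase, the change from B3LYP-D3(BJ)/def2-SVP to M06-2X/6-31G(d)//B3LYP-D3(BJ)/def2-SVP raises the barrier, counted from the separated molecules, by 1.2 kcal/mol. In electronic energy in the gas phase, the change from B3LYP-D3(BJ)/def2-SVP to M06-2X/6-311+G(d,p)//B3LYP-D3(BJ)/def2-SVP raises the barrier, counted from the separated molecules, by 3.3 kcal/mol.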